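We begin with what both paths share, and that is the pair of molecules on the board: the azide `C[N:8]=[N+:2]=[N-:1]` and the alkyne `c1coc(C[C:9]#[CH:4])n1`. Let us read them slowly. In the azide, a methyl group stands on N8, N2 is the central nitrogen with the positive formal charge, and N1 is the terminal nitrogen with the negative one. In the alkyne, C9 and C4 hold the triple bond; C4 carries a hydrogen, and C9 carries a methylene group that leads on to an oxazole ring. No bond of that oxazole ring is drawn as forming or breaking, on either path. Both paths join the two ends of the azide, N8 and N1, to the two alkyne carbons, and two bonds form on each. At either transition state the reacting atoms form a ring of five atoms.

The fork is a matter of who meets whom. On the path we call substituted carbon at substituted nitrogen, drawn as `C[N:8]=[N+:2]=[N-:1].c1coc(C[C:9]#[CH:4])n1>>C[n:8]1[n:2][n:1][cH:4][c:9]1Cc1ncco1`, N8-C9 and N1-C4 form. The product is `C[n:8]1[n:2][n:1][cH:4][c:9]1Cc1ncco1`, where the methyl-bearing N8 is bonded to the carbon with the methylene group. On the path we call substituted carbon at terminal nitrogen, drawn as `C[N:8]=[N+:2]=[N-:1].c1coc(C[C:9]#[CH:4])n1>>C[n:8]1[n:2][n:1][c:9](Cc2ncco2)[cH:4]1`, N8-C4 and N1-C9 form. Its product is `C[n:8]1[cH:4][c:9](Cc2ncco2)[n:1][n:2]1`, where N8 is bonded to the carbon with the hydrogen, and the methylene group stands on the carbon bonded to N1. Same atoms, same ring size in the product, two different connections.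

Before we ask anything of these bonds, we fix our measure: by bond order is meant the Wiberg bond order in the IAO basis, at B3LYP-D3(BJ)/def2-SVP. Now we have questions to put. How far has each new bond come at its transition state? Within one path, does one of the two new bonds run ahead of its partner? Where on the path do the two saddle points stand? How high is each barrier, and what sets the two transition states apart?

We go to the saddle point of the path that joins N8 to C9: N8-C9 has made 21% of its change in bond order at the transition state of the substituted carbon at substituted nitrogen path, and N1-C4 has made 23% of its change in bond order. Do these two bonds keep pace? At the transition state of the substituted carbon at substituted nitrogen path, N1-C4 and N8-C9 are about equally far along. Now the same walk on the other branch, where N8 meets C4: N8-C4 has made 22% of its change in bond order at the transition state of the substituted carbon at terminal nitrogen path, and N1-C9 has made 21% of its change in bond order. Again we ask about the pair. At the transition state of the substituted carbon at terminal nitrogen path, N8-C4 and N1-C9 are about equally far along. And the place of these saddle points between the molecules on the left of the arrow and those on the right? The transition state is early in both paths.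

Next we want heights, and here is the convention we keep from now on: energies are given in electronic energy at ωB97M-V/def2-TZVP//B3LYP-D3(BJ)/def2-SVP in the gas phase and a barrier is counted from the separated molecules, unless something else is named. With both paths on one scale, from the substituted carbon at terminal nitrogen path to the substituted carbon at substituted nitrogen path the barrier in electronic energy above the separated molecules at ωB97M-V/def2-TZVP//B3LYP-D3(BJ)/def2-SVP in the gas phase goes down by 1.6 kcal/mol, from 19.2 kcal/mol to 17.6 kcal/mol. The substituted carbon at substituted nitrogen path is favoured over the substituted carbon at terminal nitrogen path, of the paths computed.

We turn to the products on the other side of the arrow. The reaction energy in electronic energy between the separate, relaxed molecules of the two sides at ωB97M-V/def2-TZVP//B3LYP-D3(BJ)/def2-SVP in the gas phase on the substituted carbon at terminal nitrogen path, -78.0 kcal/mol, and that on the substituted carbon at substituted nitrogen path, -77.3 kcal/mol, are about the same. And the forming bonds, set side by side? The two paths are about the same in the mean share of their change in bond order that the two forming bonds have made and the synchronicity, all at the transition state. What remains different between the two branches is what we wrote at the start: C9, with its methylene group, meets N8 and its methyl group on one branch, and meets N1 on the other. We close with the two saddle points, taken with the method behind our optimised geometries: the barrier in electronic energy above the separated molecules at B3LYP-D3(BJ)/def2-SVP in the gas phase on the substituted carbon at terminal nitrogen path, 13.6 kcal/mol, is higher than that on the substituted carbon at substituted nitrogen path, 10.9 kcal/mol.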